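What can be read off `CO[C:7](=[CH2:9])[O:3][CH2:4][C:1](C(=O)C(F)(F)F)=[CH2:2]` before any energy is known? C7 carries a methoxy group, the methylene C9 and the oxygen O3. O3 is tied to the methylene C4, and C4 to C1. C1 bears a trifluoroacetyl group and the methylene C2. C9-C2 forms and O3-C4 breaks, and the reacting atoms make a ring of six atoms at the transition state, a chair. The outcome is `CO[C:7]([CH2:9][CH2:2][C:1](C(=O)C(F)(F)F)=[CH2:4])=[O:3]`, a methyl ester.

How high should the climb be? The forecaster reasoned that the methoxy group pushes electron density toward C9 and steadies positive charge growing on C7. It reasoned that this should ease the climb relative to a plain allyl vinyl ether. The forecaster thought the trifluoroacetyl group would change little, at best making C2 a somewhat more willing partner. The forecaster expected a comfortable transition state. On the energy released, the forecaster argued that a new carbon-carbon single bond and a carbonyl group should outweigh what is given up, and that the starting arrangement should be a costly way to hold an ester.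

Which convention has to be fixed before a number means anything? Here it is: unless something else is named, an energy here is an electronic energy at ωB97M-V/def2-TZVP on geometries from B3LYP-D3(BJ)/def2-SVP in the gas phase, and a barrier is counted from the reactant at its lowest located minimum. The saddle point then stands at a barrier of 18.2 kcal/mol in electronic energy above the reactant at its lowest located minimum at ωB97M-V/def2-TZVP//B3LYP-D3(BJ)/def2-SVP in the gas phase. As to that climb, the blind forecast of 24.0 kcal/mol for the barrier in electronic energy above the reactant at its lowest located minimum at ωB97M-V/def2-TZVP//B3LYP-D3(BJ)/def2-SVP in the gas phase came out 5.8 kcal/mol too high. The blind forecast of -24.0 kcal/mol for the reaction energy in electronic energy between the separate, relaxed molecules of the two sides at ωB97M-V/def2-TZVP//B3LYP-D3(BJ)/def2-SVP in the gas phase came out 14.5 kcal/mol too high.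

What does the kind of energy do to the same saddle point? With vibrations at rest included, going from electronic energy to electronic energy with zero-point energy at B3LYP-D3(BJ)/def2-SVP in the gas phase moves the barrier, counted from the reactant at its lowest located minimum, by 0.4 kcal/mol, which counts as about the same. Next, going from electronic energy to enthalpy at B3LYP-D3(BJ)/def2-SVP in the gas phase moves the barrier, counted from the reactant at its lowest located minimum, by 1.0 kcal/mol, which counts as about the same. The free energy of activation is the difference in free energy between the saddle point and the reactant, the quantity that enters a rate. In the harmonic treatment, going from electronic energy to free energy (harmonic, 1 atm) at B3LYP-D3(BJ)/def2-SVP in the gas phase raises the barrier, counted from the reactant at its lowest located minimum, by 1.2 kcal/mol. Treating the low modes separately yields a barrier of 18.8 kcal/mol in free energy (low modes after Grimme, 1 atm) above the reactant at its lowest located minimum at ωB97M-V/def2-TZVP//B3LYP-D3(BJ)/def2-SVP in the gas phase.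

What do other levels say on unchanged geometries? Side by side, keeping the structures of the saddle point and of the minima on both sides as B3LYP-D3(BJ)/def2-SVP gave them, the barrier in electronic energy above the reactant at its lowest located minimum in the gas phase is 14.6 kcal/mol at B3LYP-D3(BJ)/def2-SVP, 15.8 kcal/mol at B3LYP/6-31G(d), 12.2 kcal/mol at B3LYP-D3(BJ)/6-31G(d), 14.4 kcal/mol at PBE0-D3(BJ)/def2-TZVP and 18.2 kcal/mol at ωB97M-V/def2-TZVP. Against the geometry's own level, going from B3LYP-D3(BJ)/def2-SVP to B3LYP-D3(BJ)/6-31G(d)//B3LYP-D3(BJ)/def2-SVP, in electronic energy in the gas phase, lowers the barrier, counted from the reactant at its lowest located minimum, by 2.4 kcal/mol.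

And a surrounding medium? For toluene, going from the gas phase to the SMD (solvation model based on density) continuum model of toluene at B3LYP-D3(BJ)/def2-SVP, in electronic energy, lowers the barrier, counted from the reactant at its lowest located minimum, by 1.3 kcal/mol. For acetonitrile, going from the gas phase to the SMD (solvation model based on density) continuum model of acetonitrile at B3LYP-D3(BJ)/def2-SVP, in electronic energy, lowers the barrier, counted from the reactant at its lowest located minimum, by 2.4 kcal/mol.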